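The question is this: when `COC[C:2](COC)=[S+:4][O-:7]` meets `CC#CBr`, which alkyne carbon bonds to C2 and which to O7?

Start with the structures as drawn. In `COC[C:2](COC)=[S+:4][O-:7]` the carbon C2 carries two identical methoxymethyl arms and a double bond to the positively charged sulfur S4, and S4 carries the negatively charged oxygen O7. The two arms are the same, so the choice lies with the alkyne. In `C[C:9]#[C:5]Br` the triple bond joins C9, which bears a methyl group, to C5, which bears bromine.

There are two ways to join them. On the bromo-bearing carbon at oxygen path, `COC[C:2](COC)=[S+:4][O-:7].C[C:9]#[C:5]Br>>COC[C:2]1(COC)[S:4][O:7][C:5](Br)=[C:9]1C`, the new bonds are C2-C9 and O7-C5. In `COC[C:2]1(COC)[S:4][O:7][C:5](Br)=[C:9]1C` bromine sits on C5, bonded to O7, and the methyl group sits on C9, bonded to C2. On the bromo-bearing carbon at carbon path, `COC[C:2](COC)=[S+:4][O-:7].C[C:9]#[C:5]Br>>COC[C:2]1(COC)[S:4][O:7][C:9](C)=[C:5]1Br`, the new bonds are C2-C5 and O7-C9. In `COC[C:2]1(COC)[S:4][O:7][C:9](C)=[C:5]1Br` the methyl group sits on C9, bonded to O7, and bromine sits on C5, bonded to C2. Either way the product has a five-membered ring of C2, S4, O7 and the two alkyne carbons. In both products C2-S4 drops to a single bond. The C5-C9 triple bond ends as a double bond.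

The forecaster reasoned that the negatively charged O7 would be the nucleophilic end of the dipole and C2 the electrophilic end. It reasoned that bromine would polarise C5 toward accepting a nucleophile and that the methyl group would suit C9 to an electrophilic carbon. The forecaster thought that bromine on C5 beside the two arms of C2 would cost repulsion in the forming ring, and that a methyl group would tolerate that place far better. The forecaster expected that the bromo-bearing carbon at oxygen path would have the lower barrier, and that the margin would be clear.

Unless something else is named, an energy here is an electronic energy at ωB97M-V/def2-TZVP on geometries from B3LYP-D3(BJ)/def2-SVP in the gas phase, and a barrier is counted from the separated molecules. The blind forecast that the bromo-bearing carbon at oxygen path would have the lower barrier does not hold: the barrier in electronic energy above the separated molecules at ωB97M-V/def2-TZVP//B3LYP-D3(BJ)/def2-SVP in the gas phase on the bromo-bearing carbon at oxygen path, 22.9 kcal/mol, is higher than that on the bromo-bearing carbon at carbon path, 18.5 kcal/mol. As for the size of the gap, the blind forecast of 2.5 kcal/mol for the gap by which the bromo-bearing carbon at oxygen path would lie below the other, both barriers taken in electronic energy above the separated molecules at ωB97M-V/def2-TZVP//B3LYP-D3(BJ)/def2-SVP in the gas phase, came out 6.9 kcal/mol too large.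

Now the transition states. At each one the reacting atoms form a ring of five atoms. For the changes in bonding, bond orders are Wiberg bond orders in the IAO basis, at B3LYP-D3(BJ)/def2-SVP. The optimised structures show lengths of 2.25 Å for C2-C9 and 2.21 Å for O7-C5 at the transition state of the bromo-bearing carbon at oxygen path, and lengths of 2.30 Å for C2-C5 and 2.20 Å for O7-C9 at the transition state of the bromo-bearing carbon at carbon path. The transition state is early in both paths. The two paths are about the same in the mean share of their change in bond order that the two forming bonds have made and the synchronicity, all at the transition state.

What separates the paths is the height of the barrier. Set side by side, the barrier in electronic energy above the separated molecules at ωB97M-V/def2-TZVP//B3LYP-D3(BJ)/def2-SVP in the gas phase of the bromo-bearing carbon at oxygen path lies 4.4 kcal/mol above that of the bromo-bearing carbon at carbon path. The bromo-bearing carbon at carbon path is favoured over the bromo-bearing carbon at oxygen path, of the paths computed.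

For the two products, the reaction energy in electronic energy between the separate, relaxed molecules of the two sides at ωB97M-V/def2-TZVP//B3LYP-D3(BJ)/def2-SVP in the gas phase on the bromo-bearing carbon at oxygen path, -57.0 kcal/mol, is higher than that on the bromo-bearing carbon at carbon path, -59.7 kcal/mol. Finally, the barrier in electronic energy above the separated molecules at B3LYP-D3(BJ)/def2-SVP in the gas phase on the bromo-bearing carbon at oxygen path, 12.4 kcal/mol, is higher than that on the bromo-bearing carbon at carbon path, 7.8 kcal/mol.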